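I start with the drawing: `C[CH:7]=[N+:9]=[N-:5].C/[CH:1]=[CH:4]/CO>>C[C@@H:7]1[N:9]=[N:5][C@@H:4](CO)[C@@H:1]1C`.

C7 carries a methyl group and one hydrogen. N9 stands between C7 and the terminal nitrogen N5. On the alkene, C1 carries a methyl group and C4 carries a hydroxymethyl group. Each alkene carbon also holds one hydrogen.

Now I pair the ends. C7 meets C1, and N5 meets C4. So two bonds must form: C7-C1 and N5-C4. C7-N9 drops to a single bond, and C1-C4 drops to a single bond. N9 and N5 stay joined to each other. In the product, the methyl-bearing C1 sits next to the methyl-bearing C7, and the hydroxymethyl-bearing C4 sits next to N5.

As drawn, from left to right, this step is a 1,3-dipolar cycloaddition of a diazo compound to an alkene.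

At the saddle point, the reacting atoms form a ring of five atoms. That saddle point and the minima on both sides were optimised at B3LYP-D3(BJ)/def2-SVP. Every other level here is a single point on those geometries. That gives me my questions. How far does each other level stand from the geometry's own level? How high is the barrier at each one? What happens to the reaction energy?

I fix the convention before any number: unless the sentence names something else, read every energy as electronic energy at B3LYP-D3(BJ)/def2-SVP in the gas phase and every barrier as measured from the separated molecules.

I take the shifts now, beginning with the two levels that share the basis set of the geometry's own level.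

From B3LYP-D3(BJ)/def2-SVP to PBE0-D3(BJ)/def2-SVP//B3LYP-D3(BJ)/def2-SVP the barrier, counted from the separated molecules, moves by 0.3 kcal/mol: the two values count as about the same; both barriers are in electronic energy in the gas phase.

The second of this pair comes next: from B3LYP-D3(BJ)/def2-SVP to ωB97X-D/def2-SVP//B3LYP-D3(BJ)/def2-SVP the barrier, counted from the separated molecules, rises by 3.2 kcal/mol; both barriers are in electronic energy in the gas phase.

I move on to the two levels with other basis sets.

From B3LYP-D3(BJ)/def2-SVP to M06-2X/6-311+G(d,p)//B3LYP-D3(BJ)/def2-SVP the barrier, counted from the separated molecules, rises by 2.8 kcal/mol; both barriers are in electronic energy in the gas phase.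

I close the shifts with the last level: from B3LYP-D3(BJ)/def2-SVP to ωB97M-V/def2-TZVP//B3LYP-D3(BJ)/def2-SVP the barrier, counted from the separated molecules, rises by 4.1 kcal/mol; both barriers are in electronic energy in the gas phase.

Now I want the heights themselves, in the same order. My reference for closing this ring is a barrier that comes to 11.5 kcal/mol in electronic energy above the separated molecules at B3LYP-D3(BJ)/def2-SVP in the gas phase.

The calculation then gives a barrier that comes to 11.2 kcal/mol in electronic energy above the separated molecules at PBE0-D3(BJ)/def2-SVP//B3LYP-D3(BJ)/def2-SVP in the gas phase.

Beside that I write a barrier that comes to 14.7 kcal/mol in electronic energy above the separated molecules at ωB97X-D/def2-SVP//B3LYP-D3(BJ)/def2-SVP in the gas phase.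

The third entry is a barrier that comes to 14.3 kcal/mol in electronic energy above the separated molecules at M06-2X/6-311+G(d,p)//B3LYP-D3(BJ)/def2-SVP in the gas phase.

The list of barriers ends with a barrier that comes to 15.6 kcal/mol in electronic energy above the separated molecules at ωB97M-V/def2-TZVP//B3LYP-D3(BJ)/def2-SVP in the gas phase.

That leaves the two ends of the step, the separate reactants and the ring product. I keep the same order. My reference here is a reaction energy of -36.5 kcal/mol in electronic energy between the separate, relaxed molecules of the two sides at B3LYP-D3(BJ)/def2-SVP in the gas phase.

The next entry is a reaction energy of -44.4 kcal/mol in electronic energy between the separate, relaxed molecules of the two sides at PBE0-D3(BJ)/def2-SVP//B3LYP-D3(BJ)/def2-SVP in the gas phase.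

After it I note a reaction energy of -44.0 kcal/mol in electronic energy between the separate, relaxed molecules of the two sides at ωB97X-D/def2-SVP//B3LYP-D3(BJ)/def2-SVP in the gas phase.

The third entry is a reaction energy of -42.4 kcal/mol in electronic energy between the separate, relaxed molecules of the two sides at M06-2X/6-311+G(d,p)//B3LYP-D3(BJ)/def2-SVP in the gas phase.

The calculation closes the list with a reaction energy of -42.7 kcal/mol in electronic energy between the separate, relaxed molecules of the two sides at ωB97M-V/def2-TZVP//B3LYP-D3(BJ)/def2-SVP in the gas phase.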